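Take this structure: `[O:5]=[C:1]([C:7](=[O:4])c1cc(n2ccccc21)Cc1ccc(C#N)cc1)[NH:6][c:3]1c(OC)nccc1OC`. How much energy does a turn about its amide bond cost? Start at the nitrile on the benzene ring and cross the methylene to the indolizine. The indolizine joins the ketone carbon C7, which carries O4. From C7, step to C1, which carries O5. C1 is bonded to N6, and N6 holds H6 and the pyridine carbon C3, whose ring neighbours both carry a methoxy group. The moving part is C1-N6. What happens here is a rotation about the bond from carbon to nitrogen in an N-aryl amide. Every bond stays in place, and start and end are drawn alike. OrbMol v2 (a neural network potential) gave the coordinates and energies.

A forecaster reasoned first, given a note on the starting form, the drawing and the kind of step, and no number. The forecaster took C1-N6 for the partial double bond of a secondary amide and placed C3 syn to O5 at the start, with H6 pointing toward C7 and in contact with O4. It judged that the pyridine ring sat almost perpendicular to the amide plane, giving little conjugation to N6 and avoiding severe crowding during the turn. The cost, it reasoned, came mainly from breaking the overlap of the nitrogen lone pair with C1, an overlap kept strong by the electron-poor ketone neighbour and weakened a little by the aryl group, while the lost contact between H6 and O4 added a bit. For the end form it pictured the ring beside C7 and H6 beside O5 without a good acceptor, and it judged that form clearly uphill. At the saddle it saw the nitrogen pyramidalizing and the bond stretching as it lost double character.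

Barriers start from the first minimum, as gas-phase electronic energy. The calculation returns a saddle point 18.1 kcal/mol above the start. A single starting conformer stands behind the barrier. For the barrier the guess was 18.0 kcal/mol, 0.1 kcal/mol too low. The second minimum sits 2.2 kcal/mol above the first. On end minus start the forecaster offered 6.0 kcal/mol, which is 3.8 kcal/mol too high. The path also holds a barrier of 15.9 kcal/mol for the way back. C3 and H6 trade places: C3 is on the side of O5 before the turn, H6 after the turn. The torsion angle O5-C1-N6-H6 is about 170° before the turn, 61° in the transition structure and about 10° after the turn. The torsion angle O5-C1-N6-C3 is about 5° before the turn, -66° at the saddle point and about -175° after the turn. At the transition state both groups on N6 lean toward O5, one on each face of the carbonyl plane. C1-N6 runs from 1.35 Å before the turn to 1.44 Å at the transition state and to 1.36 Å after the turn. For the axis at the saddle point the forecast was 1.43 Å, 0.01 Å too short. The distance H6···O4 runs from 2.1 Å through 3.3 Å in the transition structure to 3.8 Å. A turn about C3-N6 comes with the motion, and the group joined through C1-C7 turns as well. At the transition state the departure from flat about C1-C7 comes to about 35°; it is about 5° before the turn and about 45° after the turn. The angle sum at N6 reads about 335° at the saddle point, against 359° before the turn and 360° after the turn. Just one of the two paths over the top was followed. C1-O5 is 1.21 Å before the turn, 1.20 Å at the saddle and 1.22 Å after the turn. OrbMol v2 imitates ωB97M-V in def2-TZVPD.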